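What does the step `Fc1ccccc1[C:6]#[N+:1][O-:4].COC(=O)[C:7]#[C:8]C(F)(F)F>>COC(=O)[c:7]1[c:6](-c2ccccc2F)[n:1][o:4][c:8]1C(F)(F)F` do to its atoms, and how high is its barrier?

The ring in which the bonds change holds five reacting atoms at the saddle point: C6, N1, O4, C8 and C7. As drawn, from left to right, this step is a 1,3-dipolar cycloaddition of a nitrile oxide to an alkyne. One molecule, `[O-:4][N+:1]#[C:6]c1ccccc1F`, is the nitrile oxide. Its reacting chain runs C6, N1, O4: C6 is triply bonded to N1, N1 is singly bonded to O4, and as drawn N1 carries a formal plus charge and O4 a formal minus charge. C6 also bears a benzene ring, and that ring carries a fluorine atom on the carbon next to the point of attachment. The other molecule, `COC(=O)[C:7]#[C:8]C(F)(F)F`, is an alkyne: C7 and C8 are joined by a triple bond, and neither carries hydrogen. C7 bears a methyl ester group, and C8 bears a trifluoromethyl group. The two ends of the alkyne differ as drawn, and the drawn product shows which end meets which end of the nitrile oxide: C6 pairs with C7, and O4 pairs with C8.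

Two bonds form. C6-C7 joins the carbon of the nitrile oxide to the alkyne carbon that bears the ester group, and O4-C8 joins the oxygen to the alkyne carbon that bears the trifluoromethyl group. C6-N1, a triple bond in the nitrile oxide, drops to a double bond in the Kekulé form of the product. C7-C8, a triple bond in the alkyne, drops to a double bond in that form. The formal charges on N1 and O4 are gone. What is new in the product, `COC(=O)c1c(-c2ccccc2F)noc1C(F)(F)F`, is its isoxazole ring, with the nitrogen and the oxygen side by side; the ester group stands between the fluorinated aryl ring and the trifluoromethyl group.

In this class two molecules meet at the saddle point; level, geometries and harmonic frequencies: B3LYP-D3(BJ)/def2-SVP; ideal gases, 298.15 K, 1 atm each; barriers count from the separated molecules. Added here are the changes in zero-point energy and thermal enthalpy and the entropy term, which is minus the temperature times the change in entropy. This reaction's barrier: 3.8 kcal/mol in electronic energy, 19.0 kcal/mol in free energy; the correction is +15.2 kcal/mol. Two molecules become one unit at the saddle point, so free motion turns into vibration: the entropy term alone comes to +14.9 kcal/mol. 118 reactions of the class are counted: their median correction is +13.4 kcal/mol, and four of five run from +11.8 kcal/mol to +15.2 kcal/mol; here it lies at the upper end of that range. For a further reaction of the class: its electronic barrier plus 13.4 kcal/mol, margin 1.8 kcal/mol: enough in at least four of five counted reactions. 3.8 kcal/mol plus 13.4 kcal/mol makes 17.2 kcal/mol; computed: 19.0 kcal/mol; the gap, 1.8 kcal/mol, lies inside the margin.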